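What happens when this four-membered carbon ring splits in two, and what barrier does that step carry?

Start with the groups on the reacting atoms in `C[C:2]1(N)[CH2:9][C:5](O)(O)[CH2:4]1>>O[C:5](O)=[CH2:9].C[C:2](N)=[CH2:4]`: C2 carries a methyl group and an amino group, C5 carries two hydroxyl groups, and C4 and C9 are methylene carbons, each bonded to both C2 and C5. Two carbon-carbon bonds break and two carbon-carbon single bonds become double bonds: this step and the other members of its class, steps that start from one molecule, taken from two public data sets and computed anew, share this pattern of bonds. Membership goes by the changing bonds and by which of them share an atom, not by what else the molecule bears; the largest member has 10 non-hydrogen atoms.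

The reactant is one molecule, and its ring of four carbons runs C2, C9, C5, C4 and back to C2. The two ring bonds that are lost share no atom: C5-C4 breaks on one side of the ring, and C2-C9 breaks on the other. Neither product keeps a ring, and the step turns one molecule into two. C5-C9 rises to a double bond in `[CH2:9]=[C:5](O)O`, whose C5 bears both hydroxyl groups and whose C9 is a terminal methylene. C2-C4 rises to a double bond in `[CH2:4]=[C:2](C)N`, whose C2 bears the methyl and amino groups and whose C4 is a terminal methylene. At the saddle point, the reacting atoms C2, C9, C5 and C4 form a ring of four atoms.

Electronic energies in the gas phase, barriers from the minimum at the reactant end of the path; both levels on geometries from B3LYP-D3(BJ)/def2-SVP. From B3LYP/def2-SVP to B3LYP-D3(BJ)/def2-SVP this step's barrier goes from 67.2 kcal/mol to 65.8 kcal/mol: by -1.4 kcal/mol. Over 67 steps of the class, computed alike, that change has a median of -0.5 kcal/mol; its middle eight tenths run from -1.0 kcal/mol to -0.1 kcal/mol: this step lies under the lower end of that span. The class's median move is small, -0.5 kcal/mol, so it is the allowance that counts; for a next step of this class computed alike, add the class's median to its barrier at B3LYP/def2-SVP and allow 0.5 kcal/mol either way for the barrier at B3LYP-D3(BJ)/def2-SVP: the sum lay that near in eight of ten or more of the steps counted. If nothing is added, this step's barrier at B3LYP/def2-SVP is 1.4 kcal/mol off the one at B3LYP-D3(BJ)/def2-SVP; adding the median gives 66.7 kcal/mol and leaves 0.9 kcal/mol: outside the allowance. The 67 steps counted include this step.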